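What did the forecaster have in hand? I list it. The two drawn structures, the bonds that change, the chair shape of the ring, the level and the medium. No energy, no length, no bond order. I start from the same place.

The reactant is `CO[C:1]([O:7][C@H:3](C(F)F)[CH:5]=[CH2:6])=[CH2:9]`. C1 carries a methoxy group, the methylene end C9 and the oxygen O7. O7 is bonded to C3. C3 bears the difluoromethyl group and the vinyl unit of C5 and C6. The product is `CO[C:1](=[O:7])[CH2:9][CH2:6]/[CH:5]=[CH:3]\C(F)F`. I go through the changes one by one. C9-C6 forms. O7-C3 breaks. C1-O7 rises to a double bond, and C3-C5 rises to a double bond. C9-C1 drops to a single bond, and C5-C6 drops to a single bond. The reacting atoms are C1, O7, C3, C5, C6 and C9, a ring of six, and it is a chair.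

Now the forecast. The forecaster reasoned that the second oxygen on C1 would steady positive charge there and ease the loosening of the carbon-oxygen bond. It expected the shift to be easier for that. The forecaster thought the difluoromethyl group on C3 would pull electron density away from the carbon that lets go of oxygen, and that this would add some cost. It also expected a further penalty from that group's place in the chair that leads to this alkene. From these weights the forecaster guessed its barrier. For the geometry, it expected a partly dissociative saddle point, with the breaking bond stretched out and the new carbon-carbon bond still distant. For the position, the forecaster argued that the release of energy on making the ester group should push the saddle point toward the reactant side, but that the advanced breaking bond should pull it back. The forecaster concluded that the transition state would be central.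

I turn to the calculation, geometry first. I begin with the new bond. The optimised saddle point has C9-C6 at 2.42 Å at the transition state, and the same bond ends as C9-C6 at 1.54 Å at the product end of the path. The blind forecast of 2.25 Å for C9-C6 at the transition state was 0.17 Å too short. Next the bond to oxygen. It starts as O7-C3 at 1.44 Å at the reactant end of the path and stands as O7-C3 at 1.85 Å at the transition state. On this length, the forecast of 2.05 Å for O7-C3 was 0.20 Å too long. The structure is a true saddle point, with a single imaginary frequency of 482i cm-1. In that mode, O7-C3 makes up 65% of the stretching of the two forming and breaking bonds in the imaginary mode.

How far have the bonds come? A convention comes with that question: the charges are IAO charges and the bond orders are of Wiberg's kind, in the IAO basis, at B3LYP-D3(BJ)/def2-SVP. I find C9-C6 with a bond order of 0.27 at the transition state and O7-C3 with a bond order of 0.48. Around the ring stand C1-O7 with a bond order of 1.31 and C3-C5 with a bond order of 1.30. The two former double bonds appear as C9-C1 with a bond order of 1.49 and C5-C6 with a bond order of 1.61. In terms of progress, C9-C6 stands at 27% of its change in bond order, and O7-C3 stands at 47% of its change in bond order. The two forming and breaking bonds have made 37% of their change in bond order on average. As to where the saddle point lies, the blind forecast that the transition state would be central does not hold: the saddle point is early.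

What remains is the energy. I fix the convention: what follows is electronic energy at ωB97M-V/def2-TZVP on geometries from B3LYP-D3(BJ)/def2-SVP in the gas phase wherever nothing else is named, with each barrier counted from the reactant at its lowest located minimum. For the whole step, the computed result is a reaction energy in electronic energy between the separate, relaxed molecules of the two sides at ωB97M-V/def2-TZVP//B3LYP-D3(BJ)/def2-SVP in the gas phase that comes to -37.3 kcal/mol. The climb comes out as a 26.7 kcal/mol barrier in electronic energy above the reactant at its lowest located minimum at ωB97M-V/def2-TZVP//B3LYP-D3(BJ)/def2-SVP in the gas phase. The blind forecast of 27.0 kcal/mol for the barrier in electronic energy above the reactant at its lowest located minimum at ωB97M-V/def2-TZVP//B3LYP-D3(BJ)/def2-SVP in the gas phase was 0.3 kcal/mol too high, which counts as a hit.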